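To the forecaster, the structures showed a shift of the aminomethyl carbon from carbon to oxygen by way of a four-membered ring. The forecaster reasoned that a saturated carbon handed over inside so small a ring should find no good orbital arrangement. It reasoned that the barrier should therefore be a demanding one. The forecaster argued further that the ketone would be traded for a cumulated pair of double bonds, and that the product should therefore stand above the reactant. The forecaster inferred a late transition state. One mitigating feature was weighed. The forecaster thought that the amino nitrogen could support cationic character on the migrating carbon, and that this would keep the barrier from being as extreme as that of a bare methyl shift. For the geometry the forecaster pictured a stretched carbon-carbon bond beside a forming carbon-oxygen bond expected to be fairly short.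

What can be read off the drawn structures is as follows. The reactant is `C=[C:8]([C:4](C)=[O:7])[CH2:1]N` and the product is `C=[C:8]=[C:4](C)[O:7][CH2:1]N`. C1 carries the amino group on both sides. Between the two structures C1-C8 breaks and C1-O7 forms. C4-C8 rises to a double bond, and C4-O7 drops to a single bond. The reacting atoms C1, C8, C4 and O7 make up a ring of four atoms at the transition state.

The geometry of the saddle point comes next. The calculation gives lengths of 2.49 Å for C1-O7 and 2.64 Å for C1-C8 at the transition state. A note on definitions is needed before the electronic description: charges are IAO charges and bond orders are Wiberg bond orders in the IAO basis, at B3LYP-D3(BJ)/def2-SVP on the data set's geometries. For the two bonds to the migrating carbon the calculation gives a C1-O7 bond order of 0.18 at the transition state and a C1-C8 bond order of 0.19. The backbone of the ring shows a C4-C8 bond order of 1.36 and a C4-O7 bond order of 1.50. On how far each has come: C1-O7 stands at 19% of its change in bond order, and C1-C8 stands at 81% of its change in bond order. As a comparison of the two, C1-C8 is further along than C1-O7 at the transition state. For the pair as a whole, on average the two forming and breaking bonds stand at 50% of their change in bond order at the transition state. The charges on three ring atoms complete this description: the calculation gives a charge of -0.03 e on C1, a charge of -0.26 e on C8 and a charge of -0.54 e on O7.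

The energies need their convention stated: the level is B3LYP-D3/TZVP in the gas phase and the energies are given in electronic energy, unless something else is named; a barrier is counted from the reactant as the data set optimised it on its own. Bond orders and charges are ours, at B3LYP-D3(BJ)/def2-SVP on the geometries of the RGD1 data set; the energies are that set's own, at B3LYP-D3/TZVP; the set assigned the saddle point to this reaction with a trained classifier, and it reports no path followed from it at a DFT level. The calculation gives a 74.7 kcal/mol barrier in electronic energy at B3LYP-D3/TZVP in the gas phase (above the reactant as the data set optimised it on its own). Between the two sides it gives a 32.3 kcal/mol reaction energy in electronic energy at B3LYP-D3/TZVP in the gas phase (between the molecules of the two sides, each as the data set optimised it on its own). For the back reaction it gives a reverse barrier of 42.4 kcal/mol in electronic energy at B3LYP-D3/TZVP in the gas phase (above the product as the data set optimised it on its own).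

The verdicts can now be set out item by item. On the barrier: the blind forecast of 52.0 kcal/mol for the barrier in electronic energy at B3LYP-D3/TZVP in the gas phase (above the reactant as the data set optimised it on its own) came out 22.7 kcal/mol too low. On the forming bond: the blind forecast of 2.00 Å for C1-O7 at the transition state came out 0.49 Å too short. On the breaking bond: the forecast of 2.15 Å for C1-C8 came out 0.49 Å too short. On the position of the saddle point: the blind forecast that the transition state would be late does not hold: the saddle point is central.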